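Start with the groups on the reacting atoms, and read them straight from the drawing: `C[N:8](CO)[O:2][CH:7](C)C>>C[N+:8](CO)([O-:2])[CH:7](C)C`. A carbon-nitrogen bond forms and a carbon-oxygen bond breaks: this pattern the step shares with the other members of its class, steps that start from one molecule, all from two public data sets, all recomputed alike. For the class it counts which bonds change and which of them share an atom, nothing else in the molecule; no member has more than 10 non-hydrogen atoms.

What do you have on the left? An open-chain molecule built around a nitrogen-oxygen single bond, with every atom formally neutral. N8 carries three neighbours: a methyl group, a hydroxymethyl group and O2. The hydroxymethyl group is attached through its carbon, which places its hydroxyl oxygen one atom away from the nitrogen. O2 has two neighbours, N8 and C7, and bears no hydrogen, which makes it the bridge between the nitrogen and the reacting carbon. And what is C7? It is the central carbon of an isopropyl group, with two methyl groups, one hydrogen and O2 as its four partners. Which bonds change? Two, and they share C7: C7-O2 breaks and C7-N8 forms. What is new on the right? C7 now bears N8 in place of O2. N8 now has four neighbours and a formal positive charge, while O2, bonded to N8 alone, has a formal negative charge. You are looking at an amine oxide.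

The geometries come from B3LYP-D3(BJ)/def2-SVP; the barriers, electronic energies in the gas phase, count from the minimum at the reactant end of the path. This step's barrier reads 74.5 kcal/mol at M06-2X/def2-TZVP and 71.2 kcal/mol at ωB97M-V/def2-TZVP, a move by -3.3 kcal/mol. The class's own record, 120 steps computed alike: a median move of -2.3 kcal/mol, eight of ten from -3.1 kcal/mol to -0.2 kcal/mol: this step lies under the lower end of that span. What carries over to a next step computed alike is the barrier at M06-2X/def2-TZVP plus the class's median, with an allowance of 2.1 kcal/mol, as an estimate of the barrier at ωB97M-V/def2-TZVP: the sum lay that near in eight of ten or more of the steps counted. This step's own two misses: 3.3 kcal/mol with nothing added, 1.0 kcal/mol with the median added (72.2 kcal/mol against 71.2 kcal/mol); the second is within the allowance; that allowance is the span's longer side from the median: a step can lie beyond the end nearer the median and within the allowance. The 120 steps counted include this step.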